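How high is the barrier for `CC(=O)[C:1]#[N+:2][O-:6].C=CCN1C(=O)[CH:7]=[CH:5]C1=O>>C=CCN1C(=O)[C@H:7]2[C:1](C(C)=O)=[N:2][O:6][C@H:5]2C1=O`, and how much does that number depend on the level of theory?

Two new bonds have to be made: C1-C7 and O6-C5. No bond breaks as drawn. C7-C5 drops to a single bond, and C1-N2 goes from a triple bond to a double bond. C1 carries the acetyl group and keeps it. N2 bears the formal positive charge and O6 the formal negative charge. C7 and C5 are the two alkene carbons in the ring with the two carbonyl groups, and the allyl group on that ring's nitrogen stays as drawn. At the saddle point the reacting atoms form a ring of five atoms.

The step drawn here, read from left to right, is a 1,3-dipolar cycloaddition of a nitrile oxide to an alkene.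

The saddle point and the minima on both sides were optimised at B3LYP-D3(BJ)/def2-SVP in the gas phase, and every other level is a single point on those geometries. That leaves three questions for us. What barrier does each level give? What reaction energy does each level give? And how far does each barrier stand from the number at the geometry's own level?

Let us take them one at a time, beginning with a convention: unless the sentence names something else, read every energy as electronic energy at B3LYP-D3(BJ)/def2-SVP in the gas phase and every barrier as measured from the separated molecules. The opening figure is a 2.6 kcal/mol barrier at B3LYP-D3(BJ)/def2-SVP in the gas phase, in electronic energy, above the separated molecules. The first single point brings a 9.3 kcal/mol barrier at B3LYP/6-31G(d)//B3LYP-D3(BJ)/def2-SVP in the gas phase, in electronic energy, above the separated molecules. The next level keeps that basis set. It gives a 1.2 kcal/mol barrier at B3LYP-D3(BJ)/6-31G(d)//B3LYP-D3(BJ)/def2-SVP in the gas phase, in electronic energy, above the separated molecules. The calculation also has a 12.5 kcal/mol barrier at B3LYP-D3(BJ)/6-31G(d)//B3LYP-D3(BJ)/def2-SVP in the gas phase, in electronic energy, above the complex of the two partners. Keep basis-set superposition in mind: with a double-zeta basis, partners that sit close use each other's basis functions, so the complex and the saddle point both come out a few kcal/mol too low relative to the separated molecules.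

One level remains, with a name and a basis set of its own. It gives an 11.9 kcal/mol barrier at M06-2X/def2-TZVP//B3LYP-D3(BJ)/def2-SVP in the gas phase, in electronic energy, above the separated molecules.

Now the reaction energies, taken in the same order of levels. The calculation assigns the step a -45.2 kcal/mol reaction energy at B3LYP-D3(BJ)/def2-SVP in the gas phase, in electronic energy, between the separate, relaxed molecules of the two sides. The first single point brings a -40.6 kcal/mol reaction energy at B3LYP/6-31G(d)//B3LYP-D3(BJ)/def2-SVP in the gas phase, in electronic energy, between the separate, relaxed molecules of the two sides. Beside it stands a -48.5 kcal/mol reaction energy at B3LYP-D3(BJ)/6-31G(d)//B3LYP-D3(BJ)/def2-SVP in the gas phase, in electronic energy, between the separate, relaxed molecules of the two sides. The remaining level gives a -47.8 kcal/mol reaction energy at M06-2X/def2-TZVP//B3LYP-D3(BJ)/def2-SVP in the gas phase, in electronic energy, between the separate, relaxed molecules of the two sides.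

That brings us to your second point, the distance of each barrier from the geometry's own level. Taking the levels in the same order, from B3LYP-D3(BJ)/def2-SVP to B3LYP/6-31G(d)//B3LYP-D3(BJ)/def2-SVP the barrier, counted from the separated molecules, rises by 6.7 kcal/mol; both barriers are in electronic energy in the gas phase. Next, from B3LYP-D3(BJ)/def2-SVP to B3LYP-D3(BJ)/6-31G(d)//B3LYP-D3(BJ)/def2-SVP the barrier, counted from the separated molecules, falls by 1.4 kcal/mol; both barriers are in electronic energy in the gas phase. Finally, from B3LYP-D3(BJ)/def2-SVP to M06-2X/def2-TZVP//B3LYP-D3(BJ)/def2-SVP the barrier, counted from the separated molecules, rises by 9.3 kcal/mol; both barriers are in electronic energy in the gas phase.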